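Start from the groups on the reacting atoms as drawn: `O=c1o[cH:5][cH:3][cH:1][cH:8]1.CC(=O)O[CH:2]=[C:7](C)C>>CC(=O)O[C@H:2]1[C@H:8]2C(=O)O[C@H:5]([CH:3]=[CH:1]2)[C:7]1(C)C`. The step drawn here, read from left to right, is a Diels-Alder reaction of a 2-pyrone with an alkene.

The pyrone, `O=c1o[cH:5][cH:3][cH:1][cH:8]1`, is a six-membered ring of five carbons and one oxygen. C5 carries the ring oxygen and one hydrogen. C8 carries the ring's carbonyl carbon and one hydrogen. Between them lie C3 and C1, each with one hydrogen. The alkene, `CC(=O)O[CH:2]=[C:7](C)C`, has the oxygen of an acetate group and a hydrogen on C2, and two methyl groups on C7.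

The product is the single molecule `CC(=O)O[C@H:2]1[C@H:8]2C(=O)O[C@H:5]([CH:3]=[CH:1]2)[C:7]1(C)C`. Two new carbon-carbon bonds stand in it. C8-C2 forms between the pyrone carbon next to the carbonyl carbon and the alkene carbon with the acetate group. C5-C7 forms between the pyrone carbon on the ring oxygen and the alkene carbon with the two methyl groups. No bond breaks as drawn. C2-C7 drops to a single bond. C8-C1 and C3-C5 each drop to a single bond, and C1-C3 rises to a double bond.

In the product, C8 is bonded to C2, C1, the carbonyl carbon and one hydrogen. C5 is bonded to C7, C3, the ring oxygen and one hydrogen. C7 is bonded to C2, C5 and the two methyl groups. A new six-membered carbon ring runs through C8, C2, C7, C5, C3 and C1, and the carbonyl carbon and ring oxygen form a two-atom bridge across it from C8 to C5. The drawing fixes the configuration at C2, C5 and C8.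

One set of geometries, optimised at B3LYP-D3(BJ)/def2-SVP, serves both levels; by reaction energy is meant the difference between the separate, relaxed molecules of the two sides; the energies are electronic, in the gas phase. From B3LYP-D3(BJ)/def2-SVP to B3LYP-D3(BJ)/def2-TZVP this step's reaction energy goes from -23.5 kcal/mol to -16.6 kcal/mol: a shift of +6.9 kcal/mol. For this class (317 counted steps), the shift has a median of +7.0 kcal/mol, eight of ten from +6.2 kcal/mol to +8.4 kcal/mol; this step is among those counted and lies inside that span. On a further step of the class, its reaction energy at B3LYP-D3(BJ)/def2-SVP plus 7.0 kcal/mol stands for the one at B3LYP-D3(BJ)/def2-TZVP, give or take 1.4 kcal/mol (how far that span reaches from its median); that margin is on the change of level alone. This step by the rule: -23.5 kcal/mol plus 7.0 kcal/mol comes to -16.5 kcal/mol; at B3LYP-D3(BJ)/def2-TZVP the calculation gives -16.6 kcal/mol, a gap of 0.1 kcal/mol, inside the margin. With the geometries unchanged, a better level, ωB97M-V/def2-TZVP, gives this step a reaction energy of -30.0 kcal/mol.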